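A: Start with `[CH2:2]=[CH:8]/[C:10](C)=[CH:9]\[CH:11]=[CH:7]/[CH3:4]`. H4 sits on C4, a methyl carbon bonded to C7 at one end of three conjugated double bonds.

B: And at the other end of that chain?

A: C10 carries a methyl group and a vinyl group, and it is double-bonded to C9. The vinyl group consists of C8 and its methylene end, C2.

B: Where can H4 go?

A: To two places. One route is the one-five hydrogen shift to Z-alkene: `C=C/[C:10](C)=[CH:9]\[CH:11]=[CH:7]/[CH3:4]>>C=C[C@H:10](C)/[CH:9]=[CH:11]\[CH:7]=[CH2:4]`. On it H4-C4 breaks and H4-C10 forms. C4-C7 and C11-C9 rise to double bonds, and C7-C11 and C9-C10 drop to single bonds.

B: And the other route?

A: The one-seven hydrogen shift to ZZ-alkenes: `C/[C:10]([CH:8]=[CH2:2])=[CH:9]/[CH:11]=[CH:7]\[CH3:4]>>C[C:10](=[CH:8]/[CH3:2])/[CH:9]=[CH:11]\[CH:7]=[CH2:4]`. Here H4-C4 breaks and H4-C2 forms. C10-C8 rises to a double bond and C8-C2 drops to a single bond. C4-C7, C11-C9, C7-C11 and C9-C10 change as on the other route.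

B: What would one expect from the structures alone?

A: The forecaster reasoned that the one-seven shift would be the easier of the two. It argued that the hydrogen could bridge C4 and C2 with less compression of the carbon framework. The forecaster pictured a helical triene as the natural home for that shift.

B: And the receiving carbons?

A: The forecaster thought that C2 should be open to the hydrogen as a terminal methylene. It reasoned that C10 would take a hydrogen less readily with both the methyl and the vinyl group on it. The forecaster judged that the one-seven product would keep a conjugated triene, while the one-five product would interrupt the conjugation. The forecaster expected that the one-seven path would have the lower barrier, and it guessed a figure for the gap. What follows is electronic energy at ωB97M-V/def2-TZVP on geometries from B3LYP-D3(BJ)/def2-SVP in the gas phase wherever nothing else is named, with each barrier counted from the reactant at its lowest located minimum. The blind forecast that the one-seven hydrogen shift to ZZ-alkenes path would have the lower barrier holds: the barrier in electronic energy above the reactant at its lowest located minimum at ωB97M-V/def2-TZVP//B3LYP-D3(BJ)/def2-SVP in the gas phase on the one-seven hydrogen shift to ZZ-alkenes path, 30.2 kcal/mol, is lower than that on the one-five hydrogen shift to Z-alkene path, 44.6 kcal/mol.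

B: And the margin?

A: The blind forecast of 9.0 kcal/mol for the gap by which the one-seven hydrogen shift to ZZ-alkenes path would lie below the other, both barriers taken in electronic energy above the reactant at its lowest located minimum at ωB97M-V/def2-TZVP//B3LYP-D3(BJ)/def2-SVP in the gas phase, came out 5.4 kcal/mol too small.

B: Where does that leave the two paths?

A: The barrier in electronic energy above the reactant at its lowest located minimum at ωB97M-V/def2-TZVP//B3LYP-D3(BJ)/def2-SVP in the gas phase of the one-five hydrogen shift to Z-alkene path lies 14.4 kcal/mol above that of the one-seven hydrogen shift to ZZ-alkenes path, and the one-seven hydrogen shift to ZZ-alkenes path is favoured over the one-five hydrogen shift to Z-alkene path, of the paths computed.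

B: What do the two saddle points look like?

A: The charges are IAO charges and the bond orders are of Wiberg's kind, in the IAO basis, at B3LYP-D3(BJ)/def2-SVP. The transition state is central in both paths. At the transition state of the one-five hydrogen shift to Z-alkene path, H4-C4 and H4-C10 are about equally far along, and H4-C4 and H4-C2 are about equally far along at the transition state of the one-seven hydrogen shift to ZZ-alkenes path.

B: Does the progress of the bonds set them apart?

A: The two paths are about the same in the mean share of their change in bond order that the two forming and breaking bonds have made, the charge on C4 and the synchronicity, all at the transition state.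

B: What differs on the atoms in motion, then?

A: Look at the migrating hydrogen beside its receiving carbon. The calculation places H4 with a charge of 0.13 e at the transition state of the one-five hydrogen shift to Z-alkene path, beside C10 with a charge of -0.06 e. The other route has H4 with a charge of 0.15 e at the transition state of the one-seven hydrogen shift to ZZ-alkenes path, beside C2 with a charge of -0.33 e.

B: And the two products?

A: The reaction energy in electronic energy between the separate, relaxed molecules of the two sides at ωB97M-V/def2-TZVP//B3LYP-D3(BJ)/def2-SVP in the gas phase on the one-seven hydrogen shift to ZZ-alkenes path, 3.4 kcal/mol, is lower than that on the one-five hydrogen shift to Z-alkene path, 7.0 kcal/mol.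

B: One more check: what do the barriers look like at the level of the geometries?

A: The barrier in electronic energy above the reactant at its lowest located minimum at B3LYP-D3(BJ)/def2-SVP in the gas phase on the one-seven hydrogen shift to ZZ-alkenes path, 24.3 kcal/mol, is lower than that on the one-five hydrogen shift to Z-alkene path, 42.9 kcal/mol.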